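We put the reaction on the board as drawn: `C=[CH:5][N:8](O)N[C:1](N)=[O:6]>>C=[CH:5][O:6][C@:1]1(N)N[N:8]1O`. Which atom's charge becomes more positive by the largest amount on the way to the transition state: the vinyl carbon bonded to nitrogen, the carbonyl carbon of the urea group, or the nitrogen that bears the hydroxyl group?

On the left we have a vinyl group on a hydroxylated nitrogen, which is joined through a second nitrogen to a urea carbonyl. On the right we have a vinyl ether hanging from a three-membered ring of one carbon and two nitrogens. N8-C1 forms, C5-O6 forms, and N8-C5 breaks.

Reactant end of the path, transition state, product end: in that order, the labelled atoms' IAO charges, at B3LYP-D3(BJ)/def2-SVP, in e: C1 0.50, 0.52, 0.49; O6 -0.52, -0.49, -0.32; C5 -0.04, 0.08, 0.05; N8 0.03, 0.06, -0.11.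

C5 is the inner carbon of the vinyl group, the one that trades its nitrogen neighbour for the carbonyl oxygen, and on the way to the transition state C5 has become more positive by 0.12 e: the largest such shift among the labelled atoms. The larger part of the shift in charge on the labelled atoms takes place after the transition state.

Again reactant end, transition state, product end of the path: the Wiberg orders (IAO basis, at B3LYP-D3(BJ)/def2-SVP) of the bonds that change: N8-C1 0.02, 0.68, 0.88; C5-O6 0.00, 0.53, 1.02; N8-C5 1.07, 0.55, 0.01; C1-O6 1.66, 1.14, 0.96.

N8-C1 is the bond that closes the small ring between the hydroxylated nitrogen and the former carbonyl carbon, while N8-C5 holds the vinyl group on that same nitrogen; in the calculation, at the transition state N8-C1, which forms, has gone through 78% of its change in bond order, the most among the bonds that form or break, and N8-C5, which breaks, through 49%, the least. A synchronicity of 1 would mean that the bonds that form or break (N8-C1, C5-O6 and N8-C5) have all gone through the same share of their change in bond order at the transition state; it is 0.85, and the bonds that only change their order are not counted in it. C5-O6 makes up 62% of the stretching of the three forming and breaking bonds in the transition state's imaginary mode (650i cm-1): the largest share.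

With C1, O6, C5 and N8 making up the ring of four reacting atoms at the transition state, we find for the vinyl group's passage from nitrogen to oxygen a barrier in electronic energy above the minimum at the reactant end of the path at ωB97M-V/def2-TZVP//B3LYP-D3(BJ)/def2-SVP in the gas phase that comes to 98.7 kcal/mol.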